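Chloro member: `Cl[C:4]([CH:2]=[C:7]=[O:8])=[O:1].COCC[CH:3]=[O:9]>>COCC[C@H:3]1[O:1][C:4](Cl)=[CH:2][C:7](=[O:8])[O:9]1`. Methyl member: `C[C:4](=[O:1])[CH:2]=[C:7]=[O:8].COCC[CH:3]=[O:9]>>COCC[C@@H:3]1[O:1][C:4](C)=[CH:2][C:7](=[O:8])[O:9]1`. The pair shown is made of two reactions of a single class: from left to right as drawn, a [4+2] cycloaddition of an alpha-oxoketene with a carbonyl compound to a 1,3-dioxin-4-one each time.

Same in both: the aldehyde on the left-hand side, with carbonyl carbon C3 and carbonyl oxygen O9, and the atom chain of its partner, running O1, C4, C2, C7, O8, where C2, C7 and O8 make up the ketene end. Each left-hand side is two separate molecules. Each right-hand side is one molecule, a six-membered ring with two oxygen atoms in it. Going round the ring: C3, O1, C4, C2, C7, O9, and back to C3. The right-hand side has two bonds that the left-hand side lacks, the same two in both members: O1-C3 forms and C7-O9 forms. No bond is gone outright. O1-C4, C2-C7 and C3-O9 each drop to a single bond, and C4-C2 rises to a double bond.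

The one group that is changed sits on C4: the chloro group in the chloro member, the methyl group in the methyl member. On the left-hand side C4 is the carbonyl carbon bound to O1; on the right-hand side it is the ring carbon between O1 and C2. The group therefore stands directly on an atom whose bonds change. C4 is an end of neither new bond; its neighbour O1 is.

Gas phase and electronic energy are common to the four reaction energies; two reaction energies within 1.0 kcal/mol of each other are too close to call; otherwise the more negative one is named as the lower; the four numbers rest on the structures optimised at B3LYP-D3(BJ)/def2-SVP; a reaction energy is, for both members, the difference between the separate, relaxed molecules of the two sides, left-hand side subtracted from right-hand side. For the reaction energy at B3LYP-D3(BJ)/def2-SVP the calculation returns -23.7 kcal/mol for the chloro member and -34.0 kcal/mol for the methyl member: a difference of 10.3 kcal/mol, and the methyl member lies lower. At B3LYP-D3(BJ)/def2-TZVP the reaction energy of the chloro member is -17.2 kcal/mol and that of the methyl member -26.7 kcal/mol; the two differ by 9.5 kcal/mol, with the methyl member the lower. The difference, the methyl member's reaction energy less the chloro member's, is what a formal exchange would cost or give: the methyl member's reaction forwards together with the chloro member's backwards. From B3LYP-D3(BJ)/def2-SVP to B3LYP-D3(BJ)/def2-TZVP, +6.5 kcal/mol is the shift of the chloro member's reaction energy and +7.3 kcal/mol that of the methyl member's: the difference goes from -10.3 kcal/mol to -9.5 kcal/mol, a change of 0.8 kcal/mol. Within the class (824 counted pairs from 468 reactions), signs aside, the median is 7.5 kcal/mol for a reaction energy's shift and 0.5 kcal/mol for a difference's change, and 1.0 kcal/mol bounds the change in eight pairs out of ten; 551 pairs can be ranked at B3LYP-D3(BJ)/def2-SVP, and at B3LYP-D3(BJ)/def2-TZVP the ranking is unchanged in 502, reversed in none and lost, as too close, in 49; this pair was itself counted. Looking ahead to the next pair of this class, estimate the difference at B3LYP-D3(BJ)/def2-TZVP by the one at B3LYP-D3(BJ)/def2-SVP; eight times out of ten the two lie within 1.0 kcal/mol; in 502 of the 551 ranked pairs the lower member stays the same; for a single reaction energy the median shift is 7.5 kcal/mol, two times the difference's 0.5 kcal/mol or more; whether either level is right in itself, these counts do not say. This pair's own difference changes by 0.8 kcal/mol between the two settings, within the rule's 1.0 kcal/mol; at B3LYP-D3(BJ)/def2-SVP as at B3LYP-D3(BJ)/def2-TZVP, the lower reaction energy belongs to the methyl member.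

How often such an estimate holds was counted on some computed cases of the class; for further cases it may hold less often.

B3LYP-D3(BJ)/def2-TZVP puts the reaction energies too high: on the same geometries ωB97M-V/def2-TZVP gives -24.3 kcal/mol for the chloro member and -32.5 kcal/mol for the methyl member.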